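How high is the barrier of the step `CCC/[C:3](C)=[S+:8]/[O-:4].FC(F)(F)[C:2]#[CH:9]>>CCC[C@:3]1(C)[S:8][O:4][C:2](C(F)(F)F)=[CH:9]1`, and what does its transition state look like?

The forecaster could see the structures, the bonds that change, the level and the medium. It could see no number from the calculation: no energy, no length and no charge. The step drawn here, read from left to right, is a 1,3-dipolar cycloaddition of a sulfine (a thiocarbonyl oxide) to an alkyne. Partner A is `CCC/[C:3](C)=[S+:8]/[O-:4]`, which bears C3, O4 and S8, and partner B is `[CH:9]#[C:2]C(F)(F)F`, which bears C2 and C9.

Reading the drawing comes first. In partner A, C3 carries a methyl group and a propyl group and is double-bonded to S8, which has a positive formal charge. O4 sits on S8 and has a negative formal charge. In partner B, C2 and C9 are joined by a triple bond, C2 bears the trifluoromethyl group and C9 bears a hydrogen. As drawn, C3-C9 and O4-C2 form, C3-S8 drops to a single bond and C9-C2 drops to a double bond. The product is a five-membered ring of C3, S8, O4, C2 and C9.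

The forecaster reasoned that negative charge from O4 would spread toward sulfur and carbon. It reasoned that the two alkyl groups would add further electron density at C3. The forecaster concluded that C3 should be the nucleophilic end of the dipole. The forecaster argued that the trifluoromethyl group would make C9 the more electrophilic alkyne carbon. O4 was thought to be a weak nucleophile toward C2. The forecaster therefore expected C3-C9 to be the shorter forming bond at the transition state, and it expected O4-C2 to stay longer. The forecaster expected the activated alkyne to keep the barrier down, and it expected the quaternary centre forming at C3 and the cost in entropy to push the barrier up. The forecaster pictured a central transition state, midway between complex and product.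

Turning to the calculation, energies are given in free energy (harmonic, 1 M) at ωB97M-V/def2-TZVP//B3LYP-D3(BJ)/def2-SVP in the gas phase, unless something else is named, and a barrier is counted from the complex of the two partners. The path has a single stage. The saddle point on that path has a single imaginary frequency of 434i cm-1. As a first measure of the climb, the calculation gives a 12.6 kcal/mol barrier in electronic energy above the separated molecules at B3LYP-D3(BJ)/def2-SVP in the gas phase. The barrier asked for is a 26.4 kcal/mol barrier in free energy (harmonic, 1 M) above the complex of the two partners at ωB97M-V/def2-TZVP//B3LYP-D3(BJ)/def2-SVP in the gas phase. The blind forecast of 25.0 kcal/mol for the barrier in free energy (harmonic, 1 M) above the complex of the two partners at ωB97M-V/def2-TZVP//B3LYP-D3(BJ)/def2-SVP in the gas phase came out 1.4 kcal/mol too low, which counts as a hit. The step ends in the ring with a reaction energy of -44.4 kcal/mol in free energy (harmonic, 1 M) between the minima at the two ends of the path at ωB97M-V/def2-TZVP//B3LYP-D3(BJ)/def2-SVP in the gas phase.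

The cost of reshaping the two molecules comes next. The electronic distortion energy of partner B at B3LYP-D3(BJ)/def2-SVP in the gas phase, 9.9 kcal/mol, is smaller than that of partner A, 16.3 kcal/mol. Opposite these stands an electronic interaction energy of -13.5 kcal/mol between the two distorted partners at the transition state at B3LYP-D3(BJ)/def2-SVP in the gas phase.

The optimised saddle point has a C3-C9 distance of 2.26 Å at the transition state. The forecast of 2.20 Å for C3-C9 came out 0.06 Å too short, which counts as a hit. The second forming bond appears as an O4-C2 distance of 2.11 Å. The forecast of 2.50 Å for O4-C2 came out 0.39 Å too long. The forecast that C3-C9 would be the shorter forming bond does not hold: O4-C2 is the shorter at the transition state. For comparison, the finished ring has a C3-C9 distance of 1.51 Å at the product end of the path and an O4-C2 distance of 1.35 Å.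

Charges are IAO charges and bond orders are Wiberg bond orders in the IAO basis, at B3LYP-D3(BJ)/def2-SVP. How far have the bonds come at the saddle point? The bond order of C3-C9 at the transition state, 0.32, and that of O4-C2, 0.30, are about the same. The three remaining bonds of the ring stand at a bond order of 1.31 for C3-S8 at the transition state, a bond order of 2.49 for C9-C2 and a bond order of 1.15 for S8-O4. Partner A has given up 0.06 e of charge at the transition state, and partner B has taken up 0.06 e of charge at the transition state. C3-C9 has made 32% of its change in bond order at the transition state, and O4-C2 has made 27% of its change in bond order. On average the two forming bonds stand at 29% of their change in bond order. The blind forecast that the transition state would be central does not hold: the transition state is early.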